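Let us read what sits around the reacting atoms in `COc1[c:4]c(c(Cc2ccccc2O)c(O)c1C(=O)CCc1ccccc1)OC[CH:6]=[CH2:9]>>c1(OC)[c:4]2[CH2:9][CH:6]COc2c(Cc2c(cccc2)O)c(O)c1C(CCc1ccccc1)=O`. C4 is the ring carbon that carries the radical. Its two ring neighbours bear the methoxy group and the allyl ether oxygen. That oxygen holds a methylene, then comes C6, then C9, the terminal carbon of the double bond. Elsewhere on the ring we see the ketone chain, the phenol hydroxyl and the hydroxybenzyl group. On the board, C9-C4 forms and C9-C6 falls to a single bond, and the product carries the radical at C6. In kind, the step is an attack of an aryl radical on an allyl group that closes a six-membered ring.

What should we look for from the structures alone? The forecaster reasoned that an aryl radical was highly reactive. It expected a strongly exothermic step and an early transition state with a long forming bond. Addition of an aryl radical to a terminal alkene should be easy in itself. The forecaster argued that the tether would have to bend for C9 to reach the radical orbital at C4. That bending should add to the barrier. Freezing the tether's rotations was thought to cost some free energy as well.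

Now the geometry. In the reactant the calculation places a C9-C6 distance of 1.32 Å at the reactant end. The optimised transition state has C9-C4 of length 2.27 Å at the transition state and a C9-C6 distance of 1.35 Å at the transition state. The guess of 2.30 Å for C9-C4 turned out 0.03 Å too long. On the other side, the computed product has C9-C4 at 1.52 Å at the product end of the path and a C9-C6 distance of 1.48 Å at the path's product end.

We turn to the climb: barriers start from the reactant-side minimum, in gas-phase free energy (1 atm, 298 K, Grimme's treatment of low modes). Both geometries and energies are those of a neural network potential named OrbMol v2. The computation finds an 11.4 kcal/mol barrier. The blind forecast of 8.5 kcal/mol for the barrier ended up 2.9 kcal/mol too low. And where does the step finish? The computed profile shows a reaction energy of -29.8 kcal/mol, from the first minimum to the last. One initial conformer stands behind the barrier. The potential was fitted to ωB97M-V with def2-TZVPD.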